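Let us put the reaction on the board, because everything we say today has to come from these drawings: `c1cccc(c1[C@@H]1CC(c2c(cc(Cl)cc2)Cl)=NN1/C(=N\OC(=O)[CH:7]=[CH2:3])C)F.C1CCC(CC1)[C:6]#[N+:5][O-:1]>>N1(/C(C)=N\OC(=O)[C@H:7]2[O:1][N:5]=[C:6](C3CCCCC3)[CH2:3]2)[C@@H](CC(c2ccc(cc2Cl)Cl)=N1)c1c(cccc1)F`. The forecaster's first thought on these structures was that C3 should be the open end of the alkene. This is a cycloaddition of a nitrile oxide to a terminal alkene. We can read a few things off the drawing ourselves. C3 is the terminal carbon of the alkene, C7 carries the carbonyl group of the substrate, and C6 bears the cyclohexyl ring. In the product the two partners are joined in a five-membered ring, and the new bonds are C3-C6 and C7-O1.

The forecaster was shown the drawings, the changing bonds, the method and what was asked, and no number. The forecaster reasoned that the beta position of a conjugated acceptor would have the largest orbital coefficient in the empty orbital of the alkene. The carbon-carbon bond should therefore lead, and the forecaster judged that the carbon-oxygen contact would be the looser one. The forecaster argued that the oxime ester would be a stronger acceptor than a simple alkyl ester. That should widen the difference between the two bonds slightly. For the barrier, the forecaster reasoned from simple additions of nitrile oxides to alkenes. It thought that activation by the acceptor would lower that barrier a little. It reasoned that the partners would give up part of their contact at the saddle point, and that this loss would offset the activation.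

Now we leave the forecast and turn to the calculation. The neural network potential OrbMol v2 supplied both energies and geometries. The potential imitates ωB97M-V with def2-TZVPD. Geometries and energies both carry a correction from a small network taught on like steps at the potential's target DFT level. The scale is gas-phase electronic energy, from the complex of the two partners. How large is the barrier? For this step we have a 14.0 kcal/mol barrier, and the blind guess of 15.0 kcal/mol for the barrier was 1.0 kcal/mol too high. Next on the board comes an energy change of -41.9 kcal/mol between the path's two minima. The start is one located arrangement of the partners, in one conformer, which need not be the lowest.

What does the saddle point look like? The charges and the Wiberg bond orders were computed with GFN2-xTB. The alkene carbons show a C3-C7 bond order of 1.64 in the transition structure, and the nitrile oxide unit shows a C6-N5 bond order of 2.09 beside an N5-O1 bond order of 1.38. The two new bonds show a C3-C6 bond order of 0.29 and a C7-O1 bond order of 0.17. Let us write the lengths beside them, with the product in the left column. There we have a C3-C6 separation of 1.51 Å at the product end of the path and C7-O1 at 1.44 Å at the product end. In the right column, the carbon-carbon contact of the saddle point comes in with C3-C6 of length 2.11 Å in the transition state, and the guess of 2.21 Å for C3-C6 ended up 0.10 Å too long. Below it we write the carbon-oxygen contact, C7-O1 at 2.32 Å in the transition state, and the forecast of 2.41 Å for C7-O1 ended up 0.09 Å too long.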